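Question: the reactant `C/[CH:5]=[C:8](O)\[C:4]([NH2:6])=[CH:1]\N` can rearrange in two ways; which bonds change in each channel, how high is each barrier, and what sets the two transition states apart?

The reactant is a chain of four conjugated carbon atoms, written with labels as `C/[CH:5]=[C:8](O)\[C:4](N)=[CH:1]\N`. C5 is one terminus and carries a methyl group and a hydrogen. C8 is bonded to C5 and bears the hydroxyl group. C4 is bonded to C8 and bears an amino group, whose nitrogen is N6. C1 is the other terminus and carries the second amino group and a hydrogen. The drawn double bonds are C8-C5 and C4-C1, joined by the single bond C8-C4.

Channel 2 is `C/[CH:5]=[C:8](O)\[C:4](N)=[CH:1]\N>>C[CH:5]1[CH:1](N)[C:4](N)=[C:8]1O`. The two termini are joined: C1-C5 forms, and the product `C[CH:5]1[C:8](O)=[C:4](N)[CH:1]1N` holds a four-membered carbon ring. C8-C5 drops to a single bond, C4-C1 drops to a single bond, and C8-C4 rises to a double bond. At the transition state the reacting atoms form a ring of four atoms.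

Channel 1 is `C/C=[C:8](O)\[C:4](=[CH:1]\N)[NH2:6]>>C/C=[C:8](/O)[CH:1](N)[C-:4]=[NH2+:6]`. Here the carbon that bears the hydroxyl group changes its neighbour: C8-C1 forms and C8-C4 breaks. C4-C1 drops to a single bond and C4-N6 rises to a double bond. In the product `C/C=[C:8](/O)[CH:1](N)[C-:4]=[NH2+:6]` the atom C4 is drawn with a negative formal charge and N6 with a positive one. C8, C4 and C1 form a three-membered ring at the transition state, and C4-N6 lies outside it.

The open questions are these. How high is each barrier? How far have the bonds come at each saddle point? Where does the charge sit there?

For the energies, what follows is electronic energy at B3LYP-D3/TZVP in the gas phase wherever nothing else is named, with each barrier counted from the reactant as the data set optimised it on its own. The energies are the RGD1 data set's own, at B3LYP-D3/TZVP; the set assigned each saddle point to its reaction with a trained classifier and reports no path followed from any of them at a DFT level; bond orders and charges are ours, at B3LYP-D3(BJ)/def2-SVP on the data set's geometries. On the two barriers, going from channel 1 to channel 2 lowers the barrier in electronic energy at B3LYP-D3/TZVP in the gas phase (above the reactant as the data set optimised it on its own) by 23.1 kcal/mol, from 56.3 kcal/mol to 33.2 kcal/mol. The verdict of the calculation is that channel 2 has the lower barrier of the two channels told here. For the two product sides, the reaction energy in electronic energy at B3LYP-D3/TZVP in the gas phase (between the molecules of the two sides, each as the data set optimised it on its own) on channel 2, 10.0 kcal/mol, is lower than that on channel 1, 37.6 kcal/mol.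

Now the saddle points themselves. As to the quantities used, the bond orders are of Wiberg's kind, in the IAO basis and the charges are IAO charges, at B3LYP-D3(BJ)/def2-SVP on the data set's geometries. On their position, the transition state is central in both channels. For the shift of C8 in channel 1, the two forming and breaking bonds have made 54% of their change in bond order on average at the transition state of channel 1. Which of the two bonds to C8 has come further? The computed bond orders say that at the transition state of channel 1, C8-C1 is further along than C8-C4, and the calculation assigns a synchronicity of 0.84 at the transition state of channel 1.

Where is the charge? The three-membered ring carries -0.17 e on C4 at the transition state of channel 1 and 0.21 e on C8. The methyl-bearing terminus of the four-atom ring has -0.21 e on C5 at the transition state of channel 2. C1 takes a new carbon-carbon bond in both channels, and for this shared atom the charge on C1 at the transition state of channel 1, -0.01 e, and that at the transition state of channel 2, -0.03 e, are about the same.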